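A ketone carbonyl, a methylene end and a secondary alcohol sit on or next to the reacting atoms of `C=[C:6]([C:1](C)=O)[CH:5](C)[OH:8]>>C=[C:6]=[CH:5]C.C[C:1](=O)[OH:8]`. The steps of one class all share one pattern of changing bonds between the same elements; in this step a carbon-oxygen bond forms, a carbon-carbon bond breaks, a carbon-oxygen bond breaks and a carbon-carbon single bond becomes a double bond; the members are steps that start from one molecule, taken from two public data sets and computed anew. Membership goes by the changing bonds and by which of them share an atom, not by what else the molecule bears; the largest member has 10 non-hydrogen atoms.

What does each reacting atom carry in the reactant? C1 is the carbonyl carbon, with a methyl group and a doubly bonded oxygen beside its bond to C6. C6 is an alkene carbon: it bears the methylene end through a double bond, and its two single bonds go to C1 and C5. C5 bears a methyl group, one hydrogen and the hydroxyl oxygen O8.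

Which bonds change, and between which atoms? C5-O8 breaks and C1-O8 forms, which moves the hydroxyl oxygen from C5 to C1. C1-C6 breaks, and the acetyl unit parts from the carbon chain. C5-C6 rises to a double bond. At the saddle point C1, C6, C5 and O8 form a ring of four atoms.

What is new in the products? Two molecules stand where one stood. One is an allene, with C6 now between two double bonds, to the methylene end and to C5, and C5 bearing a methyl group and one hydrogen. The other is acetic acid, whose C1 now bears O8 as its hydroxyl oxygen beside the methyl group and the carbonyl oxygen.

Gas phase, electronic energies, barriers from the minimum at the reactant end of the path; the geometries come from B3LYP-D3(BJ)/def2-SVP.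

The barrier of this step: 72.9 kcal/mol at M06-2X/def2-TZVP; 70.7 kcal/mol at ωB97M-V/def2-TZVP; the move, -2.2 kcal/mol. In its class, 343 steps computed alike, the same change comes to -2.2 kcal/mol in the median and to between -3.1 kcal/mol and -0.5 kcal/mol in eight of ten: this step lies inside that span. For a next step computed alike expect the barrier at ωB97M-V/def2-TZVP within 1.7 kcal/mol of its barrier at M06-2X/def2-TZVP plus the class's median: eight of ten or more of the counted steps lay inside. Taken as it is, this step's barrier at M06-2X/def2-TZVP misses the one at ωB97M-V/def2-TZVP by 2.2 kcal/mol; adding the median gives 70.7 kcal/mol and leaves 0.0 kcal/mol: within the allowance. The 343 steps counted include this step.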